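Start with the groups at the reacting atoms, as drawn: `C/[CH:6]=[N+:3](/C)[O-:9].CC(=O)[C:2]#[CH:7]>>CC(=O)[C:2]1=[CH:7][C@@H:6](C)[N:3](C)[O:9]1`. As drawn, from left to right, this step is a 1,3-dipolar cycloaddition of a nitrone to an alkyne.

The nitrone is `C/[CH:6]=[N+:3](/C)[O-:9]`. Its carbon C6 carries one methyl group and one hydrogen, and a double bond joins it to the nitrogen N3. N3 carries a second methyl group and the oxygen O9, and the single bond N3-O9 is the only bond that O9 has. The formal positive charge stands on N3, the formal negative charge on O9. The alkyne is `CC(=O)[C:2]#[CH:7]`. Its terminal carbon C7 carries one hydrogen, and its inner carbon C2 carries an acetyl group, which puts a carbonyl carbon right next to C2. A triple bond joins C7 and C2.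

Two new bonds are needed to link these partners, and both belong to this one step. C6-C7 forms between the methyl-bearing carbon of the nitrone and the hydrogen-bearing end of the alkyne. O9-C2 forms between the nitrone oxygen and the acetyl-bearing carbon of the alkyne. In the same step, C6-N3 drops to a single bond, and C7-C2 is a double bond in the product.

The product is `CC(=O)[C:2]1=[CH:7][C@@H:6](C)[N:3](C)[O:9]1`. What is new in it is a five-membered ring of C2, C7, C6, N3 and O9, with neither formal charge left. C6 now bears four single bonds and is a stereocentre, and C2 bears the acetyl group, O9 and the double bond to C7.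

Both barriers are electronic energies in the gas phase, counted from the separated molecules, on geometries from B3LYP-D3(BJ)/def2-SVP. This step's barrier reads 3.2 kcal/mol at B3LYP-D3(BJ)/def2-SVP and 8.4 kcal/mol at B3LYP-D3(BJ)/def2-TZVP, a move by +5.2 kcal/mol. Over 194 steps of the class, computed alike, that change has a median of +4.6 kcal/mol; its middle eight tenths run from +3.8 kcal/mol to +5.4 kcal/mol: this step lies inside that span. Add the class's median to a barrier at B3LYP-D3(BJ)/def2-SVP: in eight of ten or more of these steps the sum lay within 0.8 kcal/mol of the barrier at B3LYP-D3(BJ)/def2-TZVP; on a next step of the class allow for as much. Tried on this step: 7.8 kcal/mol expected, 8.4 kcal/mol found at B3LYP-D3(BJ)/def2-TZVP: off by 0.6 kcal/mol, inside the allowance.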